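On the board we draw the 3,5-difluorophenyl member: `Fc1cc(F)cc(/[C:4]([CH:11]=[CH2:3])=[CH:6]/[CH:7]=[CH:5]\[CH3:8])c1>>Fc1cc(F)cc([C:4](=[CH:11]/[CH3:3])/[CH:6]=[CH:7]\[CH:5]=[CH2:8])c1`. We read off a methyl end at C8, joined to C5, and a vinyl end at C3, joined to C11. H8 travels between these two ends: the H8-C8 bond breaks and the H8-C3 bond forms. Along the chain, C8-C5, C7-C6 and C4-C11 rise to double bonds, while C5-C7, C6-C4 and C11-C3 drop to single bonds.

Next to it we draw the ethoxycarbonyl member: `CCOC(=O)/[C:4]([CH:11]=[CH2:3])=[CH:6]/[CH:7]=[CH:5]\[CH3:8]>>CCOC(=O)[C:4](=[CH:11]/[CH3:3])/[CH:6]=[CH:7]\[CH:5]=[CH2:8]`. The one change is the group on C4, which is 3,5-difluorophenyl in one member and ethoxycarbonyl in the other. C4 keeps its three neighbours and carries no hydrogen that moves. It stands two bonds from C3 and four bonds from C8.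

The forecaster reasoned that C4 would sit near a node of the array (a mistake, as the heptatrienyl nonbonding orbital has a large coefficient at C4 and its nodes at C11, C6 and C5), and that electronic push or pull should not change the barrier strongly. The forecaster expected the broad difluorophenyl ring to twist further on the way to a helical transition state. The slimmer ester group should stay roughly coplanar with C4, and it should draw some density into its carbonyl. The forecaster concluded that the ethoxycarbonyl member would have the lower barrier, and that the gap between the two members would be slight.

Unless something else is named, an energy here is an electronic energy at ωB97M-V/def2-TZVP on geometries from B3LYP-D3(BJ)/def2-SVP in the gas phase, and a barrier is counted from the reactant at its lowest located minimum. On the order of the two barriers, the blind forecast that the ethoxycarbonyl member would have the lower barrier holds: the barrier in electronic energy above the reactant at its lowest located minimum at ωB97M-V/def2-TZVP//B3LYP-D3(BJ)/def2-SVP in the gas phase for the 3,5-difluorophenyl member, 27.6 kcal/mol, is higher than that for the ethoxycarbonyl member, 25.8 kcal/mol. As for the size of the gap, the blind forecast of 1.5 kcal/mol for the gap by which the ethoxycarbonyl member would lie below the other, both barriers taken in electronic energy above the reactant at its lowest located minimum at ωB97M-V/def2-TZVP//B3LYP-D3(BJ)/def2-SVP in the gas phase, came out 0.3 kcal/mol too small, which counts as a hit. Setting the two members side by side, the barrier in electronic energy above the reactant at its lowest located minimum at ωB97M-V/def2-TZVP//B3LYP-D3(BJ)/def2-SVP in the gas phase of the 3,5-difluorophenyl member lies 1.8 kcal/mol above that of the ethoxycarbonyl member.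

Now we look at each transition state. By bond order is meant the Wiberg bond order in the IAO basis, by charge the IAO charge, at B3LYP-D3(BJ)/def2-SVP. C3 is the end two bonds from the group, and the next bond to ask about is H8-C3, which we write beside H8-C8 for each member. H8-C3 at the transition state of the ethoxycarbonyl member, 1.37 Å, and H8-C8, 1.37 Å, are about the same. H8-C3 at the transition state of the 3,5-difluorophenyl member, 1.37 Å, and H8-C8, 1.37 Å, are about the same. On progress, H8-C8 and H8-C3 are about equally far along at the transition state of the ethoxycarbonyl member, and H8-C8 and H8-C3 are about equally far along at the transition state of the 3,5-difluorophenyl member. Across the pair, the two members are about the same in the H8-C3 distance, the H8-C8 distance, the charge on H8, the charge on C8 and the charge on C3, all at the transition state. The transition state is central in both members.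

Now the product side of the board: the reaction energy in electronic energy between the separate, relaxed molecules of the two sides at ωB97M-V/def2-TZVP//B3LYP-D3(BJ)/def2-SVP in the gas phase for the 3,5-difluorophenyl member, 0.7 kcal/mol, is higher than that for the ethoxycarbonyl member, -2.1 kcal/mol. We end at the barriers again, where the barrier in electronic energy above the reactant at its lowest located minimum at B3LYP-D3(BJ)/def2-SVP in the gas phase for the ethoxycarbonyl member, 20.7 kcal/mol, and that for the 3,5-difluorophenyl member, 21.7 kcal/mol, are about the same.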